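`C/[C:7](C1OCCO1)=[S+:8]\[O-:3].FC(F)(F)[CH:1]=[CH2:4]`

Notes to self on this step. The ring of reacting atoms at the saddle point has five atoms, C7, S8, O3, C4 and C1, and its shape is exo. The whole step as drawn: `C/[C:7](C1OCCO1)=[S+:8]\[O-:3].FC(F)(F)[CH:1]=[CH2:4]>>C[C@:7]1(C2OCCO2)[S:8][O:3][CH2:4][C@@H:1]1C(F)(F)F`.

Start with the left reactant, `C/[C:7](C1OCCO1)=[S+:8]\[O-:3]`. C7 carries a methyl group and a dioxolane ring, attached through the ring carbon that sits between the two ring oxygens. C7 is double-bonded to S8, which bears a formal plus charge. O3 is singly bonded to S8 and bears a formal minus charge. That gives a chain of three atoms, C7, S8 and O3, with a carbon at one end and an oxygen at the other.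

The other reactant, `FC(F)(F)[CH:1]=[CH2:4]`, is an alkene. C1 carries the trifluoromethyl group and one hydrogen, and C4 is a methylene end.

Which atoms meet? Read the product, `C[C@:7]1(C2OCCO2)[S:8][O:3][CH2:4][C@@H:1]1C(F)(F)F`. Its ring runs C7, S8, O3, C4, C1 and back to C7. Two bonds form, one at each end of the chain: C7-C1 forms at the carbon end and O3-C4 forms at the oxygen end. C7-S8 drops to a single bond, and C1-C4 drops to a single bond. S8-O3 is drawn single on both sides of the arrow. The formal charges on S8 and O3 are gone from the drawn product, which is neutral.

The substituents stay where they were. C7 keeps its methyl group and its dioxolane ring, and it ends up bonded to four different groups, so it is a stereocentre. C1 keeps the trifluoromethyl group and its hydrogen, and it is the second stereocentre. These two carbons are neighbours in the product ring, and C4 is a ring methylene bonded to O3.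

Each number in a solvent rests on single points at the gas-phase geometries, in electronic energy at B3LYP-D3(BJ)/def2-SVP, and is set against the gas phase; the barrier is counted from the complex of the two partners; up to 0.5 kcal/mol counts as about the same. The calculation finds a barrier of 21.0 kcal/mol in the gas phase for this step. The conductor-like model raises the barrier by 1.0 kcal/mol in acetonitrile and raises it by 0.5 kcal/mol in toluene: the second counts as about the same as in the gas phase. SMD raises the barrier by 0.4 kcal/mol in acetonitrile and raises it by 0.2 kcal/mol in toluene: both count as about the same as in the gas phase. The two continuum models part most for acetonitrile: SMD gives a barrier 0.6 kcal/mol lower than the conductor-like model. The charges are IAO charges. The labelled atoms are, as drawn, C7, S8 and O3 of the chain and C1 and C4 of the alkene; at them C7-C1 forms, O3-C4 forms, C7-S8 drops to a single bond and C1-C4 drops to a single bond. The labelled atoms bear 0.46 e less charge, whatever its sign, at the transition state than at the reactant end of the path. Of every 100 steps computed alike whose labelled atoms bear over 0.10 e less charge, signs aside, at the transition state, acetonitrile in the conductor-like model lowers the barrier in 31, leaves it about the same in 36 and raises it in 33: this step is one of the 33 with the higher barrier; in SMD acetonitrile leaves this step's barrier about the same. The def2-SVP basis is too small for the bonds of oxidised sulfur. This step's gas-phase barrier is better taken from ωB97M-V/def2-TZVP, which on the same geometries gives 29.6 kcal/mol.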